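Question: how high is the barrier of the step `CCC[C@@:2]1(C)[CH2:7][C:8](=O)[N:5]1C>>CCC[C:2](C)=[CH2:7].C[N:5]=[C:8]=O` at each of three levels of theory, on one set of optimised structures?

C7-C8 and C2-N5 are the two bonds that have to break, and the drawing holds no bond that forms between atoms apart from each other. C7-C2 rises to a double bond, and N5-C8 rises to a double bond. The reactant `CCC[C@@:2]1(C)[CH2:7][C:8](=O)[N:5]1C` holds a four-membered ring. In that ring C2 carries a methyl group and a propyl group, C7 is a methylene carbon, C8 bears the carbonyl oxygen and N5 carries a methyl group. Opening the ring leaves two molecules: `[CH2:7]=[C:2](C)CCC` with C2 and C7, and `C[N:5]=[C:8]=O` with N5 and C8. The step drawn here, read from left to right, is a [2+2] cycloreversion of a beta-lactam to an alkene and an isocyanate.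

The saddle point and the minima on both sides were optimised at B3LYP-D3(BJ)/def2-SVP, and the two other levels, PBE0-D3(BJ)/def2-TZVP and ωB97M-V/def2-TZVP, are single points on those structures. Three questions stand open. How high is the saddle point above the reactant at each level? What reaction energy does each level give? How far does each barrier lie from the value at the level of the optimisation?

Energies are given in electronic energy at B3LYP-D3(BJ)/def2-SVP in the gas phase and a barrier is counted from the reactant at its lowest located minimum, unless something else is named. The calculation gives a barrier that comes to 50.8 kcal/mol above the reactant at its lowest located minimum, in electronic energy at B3LYP-D3(BJ)/def2-SVP in the gas phase. On the same structures, the single point in second place yields a barrier that comes to 52.3 kcal/mol above the reactant at its lowest located minimum, in electronic energy at PBE0-D3(BJ)/def2-TZVP//B3LYP-D3(BJ)/def2-SVP in the gas phase. The remaining single point comes out with a barrier that comes to 53.3 kcal/mol above the reactant at its lowest located minimum, in electronic energy at ωB97M-V/def2-TZVP//B3LYP-D3(BJ)/def2-SVP in the gas phase.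

Now the two sides of the step, the reactant against the alkene and the isocyanate. The optimised structures yield a 19.5 kcal/mol reaction energy between the separate, relaxed molecules of the two sides, in electronic energy at B3LYP-D3(BJ)/def2-SVP in the gas phase. The same structures, taken as single points, lead to a 22.8 kcal/mol reaction energy between the separate, relaxed molecules of the two sides, in electronic energy at PBE0-D3(BJ)/def2-TZVP//B3LYP-D3(BJ)/def2-SVP in the gas phase. The remaining single point brings a 20.1 kcal/mol reaction energy between the separate, relaxed molecules of the two sides, in electronic energy at ωB97M-V/def2-TZVP//B3LYP-D3(BJ)/def2-SVP in the gas phase.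

That leaves the shifts against the level of the optimisation, taken in the same order. In electronic energy in the gas phase, the change from B3LYP-D3(BJ)/def2-SVP to PBE0-D3(BJ)/def2-TZVP//B3LYP-D3(BJ)/def2-SVP raises the barrier, counted from the reactant at its lowest located minimum, by 1.5 kcal/mol. For the remaining single point, in electronic energy in the gas phase, the change from B3LYP-D3(BJ)/def2-SVP to ωB97M-V/def2-TZVP//B3LYP-D3(BJ)/def2-SVP raises the barrier, counted from the reactant at its lowest located minimum, by 2.5 kcal/mol.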